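What would the forecaster think first on seeing the two structures? The reaction as drawn is `C[C@H:8](c1cccc(C#N)c1)/[CH:4]=[CH:6]\[CH:7]=[CH2:3]>>C/[C:8](c1cccc(C#N)c1)=[CH:4]/[CH:6]=[CH:7]\[CH3:3]`. H8 sits on C8, a saturated carbon that also carries a methyl group and the cyanophenyl ring. At the far end of the chain stands C3, the methylene end of the diene. H8-C8 breaks and H8-C3 forms. C8-C4 rises to a double bond, C4-C6 drops to a single bond, C6-C7 rises to a double bond and C7-C3 drops to a single bond. As drawn, from left to right, this step is a [1,5]-sigmatropic hydrogen shift.

The forecaster thought first of the carbon that gives up the hydrogen. It reasoned that the aryl and methyl groups would weaken the breaking bond relative to a plain methylene. The forecaster argued that a tertiary benzylic carbon should lower the barrier somewhat. It reasoned that the new double bond at C8 should stabilise the product, and that this bond would place the ring in conjugation with the whole diene. The forecaster concluded that the step should run slightly downhill. A downhill step with a bridging hydrogen should have its transition state on the reactant side. The forecaster pictured the breaking bond H8-C8 as stretched less than the forming bond H8-C3. That would leave the hydrogen closer to C8 than to C3, and the transition state should then be early. The forecaster judged that the benzylic origin and the slight drive would put the barrier somewhat below that of an unsubstituted pentadiene.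

How high is the climb, and what lies at its end? Unless something else is named, an energy here is an electronic energy at ωB97M-V/def2-TZVP on geometries from B3LYP-D3(BJ)/def2-SVP in the gas phase and a barrier is counted from the reactant at its lowest located minimum. The step comes with a reaction energy of -4.7 kcal/mol between the reactant and the product, each at its lowest located minimum, in electronic energy at ωB97M-V/def2-TZVP//B3LYP-D3(BJ)/def2-SVP in the gas phase. The calculation arrives at a barrier that comes to 38.0 kcal/mol above the reactant at its lowest located minimum, in electronic energy at ωB97M-V/def2-TZVP//B3LYP-D3(BJ)/def2-SVP in the gas phase. The blind forecast of 30.0 kcal/mol for the barrier in electronic energy above the reactant at its lowest located minimum at ωB97M-V/def2-TZVP//B3LYP-D3(BJ)/def2-SVP in the gas phase proved 8.0 kcal/mol too low.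

Where does H8 stand at the top of the climb? On the C8 side the path opens with H8-C8 measuring 1.10 Å at the reactant end of the path. The optimised saddle point has H8-C8 measuring 1.45 Å at the transition state. The forecast of 1.40 Å for H8-C8 proved 0.05 Å too short, which counts as a hit.

The other side comes next. On the C3 side the path closes with H8-C3 measuring 1.10 Å at the product end of the path. The computed saddle point has H8-C3 measuring 1.44 Å at the transition state. The forecast of 1.48 Å for H8-C3 proved 0.04 Å too long, which counts as a hit. H8-C3 at the transition state, 1.44 Å, and H8-C8, 1.45 Å, are about the same.

What happens in the carbon chain meanwhile? Bond orders are Wiberg bond orders in the IAO basis and charges are IAO charges, at B3LYP-D3(BJ)/def2-SVP. In the chain the optimised structure has a bond order of 1.28 for C8-C4 at the transition state and a bond order of 1.40 for C6-C7. Beside them stand a bond order of 1.52 for C4-C6 and a bond order of 1.42 for C7-C3.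

And the charges on the atoms that exchange the hydrogen? The migrating atom appears as H8 with a charge of 0.14 e at the reactant end of the path and H8 with a charge of 0.14 e at the transition state. The carbon it leaves shows C8 with a charge of -0.10 e at the reactant end of the path and C8 with a charge of -0.06 e at the transition state. The carbon it reaches shows C3 with a charge of -0.28 e at the reactant end of the path and C3 with a charge of -0.34 e at the transition state.

How is the path shaped? The path runs in one stage, and along the path H8-C8 and H8-C3 change together.

How far have the two bonds to H8 come at the top? The structure there carries a bond order of 0.44 for H8-C8 at the transition state and a bond order of 0.45 for H8-C3. H8-C8 stands at 52% of its change in bond order, and H8-C3 stands at 47% of its change in bond order. On average the two forming and breaking bonds stand at 49% of their change in bond order. The blind forecast that the transition state would be early does not hold: the saddle point is central.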